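Start with nothing but the drawing, and trust it no further than it goes: `CCC[C:7]#[N+:9][N-:1]C.COC(=O)[C:8]#[N:2]>>CCC[c:7]1[n:9][n:1](C)[c:8](C(=O)OC)[n:2]1`. Two molecules stand on the left. In `CCC[C:7]#[N+:9][N-:1]C` a chain of three atoms runs C7, N9, N1. C7 carries a propyl group and is drawn triple-bonded to N9. N9 bears a formal plus charge. N1, next to it, bears a formal minus charge and carries a methyl group. In `COC(=O)[C:8]#[N:2]` the reacting atoms are C8 and N2. C8 carries the methyl ester group and is drawn triple-bonded to N2, and N2 carries no substituent at all. The step drawn here, read from left to right, is a 1,3-dipolar cycloaddition of a nitrile imine to a cyano group.

Now read the right-hand side, atom by atom. C7 has N2 as a new neighbour and N1 has C8, so C7-N2 and N1-C8 are the two bonds that form. The product `CCCc1nc(C(=O)OC)n(C)n1` has a five-membered ring. The propyl group, the methyl group and the ester group all stay on the atoms that carried them.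

That much the drawing settles. Energies and distances need a calculation, and each comes with its terms. Unless the sentence names something else, read every energy as electronic energy at B3LYP-D3(BJ)/def2-SVP in the gas phase and every barrier as measured from the complex of the two partners. Bond orders are Wiberg bond orders in the IAO basis.

Take C7 and N2, and with them N1 and C8, on the way up the path: how far apart do these pairs stand, and at what energy? 25% of the way along the stretch of the path in which the bonds change, the electronic energy at B3LYP-D3(BJ)/def2-SVP in the gas phase lies 8.9 kcal/mol above the complex of the two partners; C7-N2 measures 2.24 Å (bond order 0.20), N1-C8 measures 2.30 Å (0.18).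

Where, then, does the transition state lie? The transition state is reached at 31% of the stretch of the path in which the bonds change.

How high is that point? The calculation finds a 9.1 kcal/mol barrier in electronic energy above the complex of the two partners at B3LYP-D3(BJ)/def2-SVP in the gas phase. A second level of theory gives a 9.3 kcal/mol barrier in electronic energy above the complex of the two partners at ωB97M-V/def2-TZVP//B3LYP-D3(BJ)/def2-SVP in the gas phase.

A sceptic asks of any saddle point whether it is early or late: which is it here? Early or late is judged here by the bond orders: on average the two forming bonds have come 18% of their way at the transition state (early under 40%, late over 60%), which makes it early; the place on the way, in per cent of the stretch, is a second measure. The path has a single stage.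

Back to C7-N2 and N1-C8: what do these two bonds measure on the far side of that saddle point, and where does the energy stand there? 74% of the way along the stretch of the path in which the bonds change, the electronic energy at B3LYP-D3(BJ)/def2-SVP in the gas phase lies 24.9 kcal/mol below the complex of the two partners; C7-N2 measures 1.64 Å (bond order 0.92), N1-C8 measures 1.71 Å (0.85). From the point at 74% of that stretch the energy has 56.6 kcal/mol yet to fall to the minimum at the product end of the path. The calculation gives a reaction energy of -81.5 kcal/mol in electronic energy between the minima at the two ends of the path at B3LYP-D3(BJ)/def2-SVP in the gas phase.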